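The groups around the reacting atoms can be read straight off the drawing: `O=[N+]([O-])c1ccc(-c2ccc[c:1]([N:4]=[N+:2]=[N-:7])[n:8]2)cc1>>O=[N+]([O-])c1ccc(-c2ccc[c:1]3[n:4][n:2][n:7][n:8]23)cc1`. As drawn, from left to right, this step is an azide-tetrazole ring closure. In the reactant the azide group sits on C1, a ring carbon of a pyridine, with N4 as the attached nitrogen, N2 in the middle and N7 at the free end. Right beside C1 in that ring stands the ring nitrogen N8, which carries no substituent here. The carbon on the other side of N8 bears a phenyl ring, and that phenyl ring has a nitro group at the position opposite its link to the pyridine. As drawn, N2 has a formal plus charge and N7 a formal minus charge, and the nitro group has its own pair of charges. The product is an isomer of the reactant, one molecule on each side. It has a five-membered ring of one carbon and four nitrogens, and this ring shares one bond with the six-membered ring of the old pyridine. The new ring runs C1, N4, N2, N7, N8, and C1-N8 is the shared bond. The one new bond on the product side is N8-N7, which joins the end nitrogen of the azide group to the ring nitrogen. N8 now has three ring neighbours, and it is the atom next to the carbon bearing the nitrophenyl group. No bond is gone on the product side. The formal charges of the azide group are absent from the new ring. C1-N4, a single bond in the reactant, gains double-bond character in the tetrazole ring. A reaction energy is the difference between the reactant and the product, each at its lowest located minimum; the energies are electronic, in the gas phase; the two levels differ in how the energy is computed, not in the structures: the geometries are those of B3LYP-D3(BJ)/def2-SVP. The reaction energy of this step is 0.6 kcal/mol at M06-2X/def2-TZVP, -1.7 kcal/mol at ωB97M-V/def2-TZVP: a shift of -2.3 kcal/mol; the reaction energy's sign turns between the two levels. Among the 401 steps counted for this class, the median shift is -2.4 kcal/mol, with eight of ten between -2.9 kcal/mol and -2.2 kcal/mol; among those counted, this step lies inside that span. Given a further step of the class, take 2.4 kcal/mol off its reaction energy at M06-2X/def2-TZVP to estimate the one at ωB97M-V/def2-TZVP; 0.5 kcal/mol is the margin, that span's farthest reach from its median; it is the shift's spread that the margin measures: how near either level comes to the true value is another matter. Worked on this step, 0.6 kcal/mol less 2.4 kcal/mol makes -1.8 kcal/mol; at ωB97M-V/def2-TZVP the calculation gives -1.7 kcal/mol; the difference, 0.1 kcal/mol, is inside the margin.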